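A: Start from the drawing, `C=C([N:1]=C)/[C:4](C)=[CH:3]\N`. N1 is an imine nitrogen: it carries a terminal methylene group by a double bond and is tied by a single bond to a carbon that bears a terminal methylene group of its own. That same carbon is joined to C4. C4 holds a methyl group and is doubly bonded to C3, and C3 carries one hydrogen and an amino group.

B: And N1 and C3 are to meet?

A: Yes. C3-N1 forms, and a four-membered ring results, `C=C1[N+:1](=C)[C@@H:3](N)[C-:4]1C`. In the drawing C4-C3 drops to a single bond. N1 ends with a formal positive charge and keeps its methylene double bond, while C4 ends with a formal negative charge and keeps its methyl group.

B: A neutral open chain on one side, a small ring with separated formal charges on the other. How high is the saddle point between them, and how far does the answer depend on the level that is asked?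

A: A convention before any number: unless something else is named, an energy here is an electronic energy at B3LYP-D3(BJ)/def2-SVP in the gas phase, and a barrier is counted from the minimum at the reactant end of the path. The saddle point and the minima on both sides of it were optimised there, and each further level is a single point on those structures.

B: Then the geometry's own level to begin with.

A: For the ring closure the calculation finds a barrier in electronic energy above the minimum at the reactant end of the path at B3LYP-D3(BJ)/def2-SVP in the gas phase that comes to 57.5 kcal/mol. The product minimum lies at a 50.3 kcal/mol reaction energy in electronic energy between the minima at the two ends of the path at B3LYP-D3(BJ)/def2-SVP in the gas phase.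

B: What happens with the dispersion term left off and the basis set kept?

A: Here going from B3LYP-D3(BJ)/def2-SVP to B3LYP/def2-SVP//B3LYP-D3(BJ)/def2-SVP, in electronic energy in the gas phase, moves the barrier, counted from the minimum at the reactant end of the path, by 0.9 kcal/mol, which counts as about the same. The reaction energy then appears as a 49.4 kcal/mol reaction energy in electronic energy between the minima at the two ends of the path at B3LYP/def2-SVP//B3LYP-D3(BJ)/def2-SVP in the gas phase.

B: Now the two levels with the triple-zeta basis set. What do they give for the shift?

A: For one of them, going from B3LYP-D3(BJ)/def2-SVP to M06-2X/def2-TZVP//B3LYP-D3(BJ)/def2-SVP, in electronic energy in the gas phase, raises the barrier, counted from the minimum at the reactant end of the path, by 3.6 kcal/mol. For the other, going from B3LYP-D3(BJ)/def2-SVP to ωB97M-V/def2-TZVP//B3LYP-D3(BJ)/def2-SVP, in electronic energy in the gas phase, raises the barrier, counted from the minimum at the reactant end of the path, by 2.5 kcal/mol.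

B: And the product end at those two?

A: The computed values are a 51.9 kcal/mol reaction energy in electronic energy between the minima at the two ends of the path at M06-2X/def2-TZVP//B3LYP-D3(BJ)/def2-SVP in the gas phase and a 52.0 kcal/mol reaction energy in electronic energy between the minima at the two ends of the path at ωB97M-V/def2-TZVP//B3LYP-D3(BJ)/def2-SVP in the gas phase.

B: Set the four barriers side by side for me.

A: With the saddle point and the minima on both sides kept as optimised at B3LYP-D3(BJ)/def2-SVP, the barrier in electronic energy above the minimum at the reactant end of the path in the gas phase comes to 57.5 kcal/mol at B3LYP-D3(BJ)/def2-SVP, 56.6 kcal/mol at B3LYP/def2-SVP, 61.0 kcal/mol at M06-2X/def2-TZVP and 60.0 kcal/mol at ωB97M-V/def2-TZVP.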